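I start at the reactant end of the path, with the reaction as drawn: `O=[CH:3]/[CH:4]=C\[C:2]#[N:9]>>O=[CH:3][N:9]=[c:2]1c[cH:4]1`. One molecule goes in and one comes out. I read the left side. C3 is the aldehyde carbon and carries the oxygen. C3 is bonded to C4. C4 is doubly bonded to an unlabelled carbon, and that carbon is bonded to C2. C2 is the carbon of the cyano group, and N9 is its nitrogen. Now the right side. C3 still carries its oxygen, but its neighbour is N9. N9 is doubly bonded to C2. C2, C4 and the unlabelled carbon make a ring of three carbons. No hydrogen has changed its carbon.

Now I can write the list. Two bonds form, C3-N9 and C4-C2. One breaks, C3-C4. C2-N9 is drawn triple on the left and double on the right. The reacting atoms are C3, C4, C2 and N9, and at the transition state they form a ring of four atoms. The group around C3 leaves one end of the chain and lands on the other.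

I fix my terms now. The level is B3LYP-D3(BJ)/def2-SVP in the gas phase and the energies are given in electronic energy, unless something else is named; a barrier is counted from the minimum at the reactant end of the path. Also, by bond order is meant the Wiberg bond order in the IAO basis, by charge the IAO charge.

I keep three bonds in view: C3-C4, which must break, and the two new contacts C3-N9 and C4-C2. At 1% of the stretch of the path in which the bonds change the electronic energy at B3LYP-D3(BJ)/def2-SVP in the gas phase is 25.8 kcal/mol above the minimum at the reactant end of the path, with C3-N9 at 2.46 Å (bond order 0.03), C4-C2 at 2.22 Å (0.02), C3-C4 at 1.61 Å (0.92).

How high is the saddle point? The calculation gives a 90.0 kcal/mol barrier in electronic energy above the minimum at the reactant end of the path at B3LYP-D3(BJ)/def2-SVP in the gas phase. Beside it stands an 89.4 kcal/mol barrier in electronic energy above the minimum at the reactant end of the path at ωB97M-V/def2-TZVP//B3LYP-D3(BJ)/def2-SVP in the gas phase.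

Where does the transition state lie? The transition state comes at 54% of the stretch of the path in which the bonds change. Judged by how far the bond changes have come, the transition state is central.

Which of the bonds has come further there? C3-C4 is further along than C3-N9 at the transition state, and at the transition state, C3-N9 is further along than C4-C2.

And do the bonds change together or one after the other? Along the path C3-C4 changes before C4-C2. I want the places for these two. C3-C4 reaches half of its change at 42% of the stretch of the path in which the bonds change, and C4-C2 reaches half of its change at 73% of that stretch. C3-N9 gets the same question. C3-N9 reaches half of its change at 54% of that stretch. The path runs in one stage.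

I cross the saddle point. I read C3-N9, C4-C2 and C3-C4 once more. At 98% of the stretch of the path in which the bonds change the electronic energy at B3LYP-D3(BJ)/def2-SVP in the gas phase is 53.1 kcal/mol above the minimum at the reactant end of the path, with C3-N9 at 1.44 Å (bond order 1.00), C4-C2 at 1.47 Å (1.01), C3-C4 at 2.67 Å (0.01). At 98% of that stretch the path is not yet at its end: the energy there lies 17.7 kcal/mol above the minimum at the product end of the path. The calculation finds a reaction energy in electronic energy between the minima at the two ends of the path at B3LYP-D3(BJ)/def2-SVP in the gas phase that comes to 35.4 kcal/mol.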